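`C[N:5](C)[C:1][CH2:8]C(F)(F)F`

Take a look at the left-hand structure, and ask what sits around the reacting atoms. C1 has two bonds drawn to it: one to the nitrogen N5, which carries two methyl groups, and one to C8. C8 carries the trifluoromethyl group and two hydrogens, and one of those hydrogens is named H8. Here is the whole reaction as drawn: `C[N:5](C)[C:1][CH2:8]C(F)(F)F>>C[N:5](C)/[CH:1]=[CH:8]/C(F)(F)F`. As drawn, from left to right, this step is a 1,2-shift of hydrogen in a singlet carbene.

What must change? Compare the two sides and you can read it off. The H8-C8 bond breaks, the H8-C1 bond forms, and C8-C1 rises to a double bond. In the product, C1 carries the former H8 and the dimethylamino group, while C8 carries one hydrogen and the trifluoromethyl group.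

Where do the geometries come from? The saddle point and the minima on both sides were optimised at B3LYP-D3(BJ)/def2-SVP. The other two levels, M06-2X/def2-TZVP and PBE0-D3(BJ)/def2-SVP, are single points on those geometries. That leaves you with three open questions. How high is the saddle point above the carbene? How far does that number differ from level to level? And what separates the two sides in energy?

One convention covers everything below: what follows is electronic energy at B3LYP-D3(BJ)/def2-SVP in the gas phase wherever nothing else is named, with each barrier counted from the reactant at its lowest located minimum.

Let us take the shifts before the barriers. What happens when you go from the geometry's own level to the single point with the triple-zeta basis set? Set against B3LYP-D3(BJ)/def2-SVP, M06-2X/def2-TZVP//B3LYP-D3(BJ)/def2-SVP raises the barrier, counted from the reactant at its lowest located minimum, by 2.5 kcal/mol, both in electronic energy in the gas phase. And what about the remaining level? Set against B3LYP-D3(BJ)/def2-SVP, PBE0-D3(BJ)/def2-SVP//B3LYP-D3(BJ)/def2-SVP lowers the barrier, counted from the reactant at its lowest located minimum, by 1.9 kcal/mol, both in electronic energy in the gas phase.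

Now for the barriers themselves, starting from the geometry's own level. For this passage of H8 from C8 to C1, the calculation has a barrier of 31.6 kcal/mol in electronic energy above the reactant at its lowest located minimum at B3LYP-D3(BJ)/def2-SVP in the gas phase. The single point that you met a moment ago gives a barrier of 34.1 kcal/mol in electronic energy above the reactant at its lowest located minimum at M06-2X/def2-TZVP//B3LYP-D3(BJ)/def2-SVP in the gas phase. The remaining level gives a barrier of 29.7 kcal/mol in electronic energy above the reactant at its lowest located minimum at PBE0-D3(BJ)/def2-SVP//B3LYP-D3(BJ)/def2-SVP in the gas phase.

What about the two ends of the step, the carbene and the alkene? Here the same three levels apply, in the same order. The computed result for the geometry's own level is a reaction energy in electronic energy between the separate, relaxed molecules of the two sides at B3LYP-D3(BJ)/def2-SVP in the gas phase that comes to -36.7 kcal/mol. Beside it stands a reaction energy in electronic energy between the separate, relaxed molecules of the two sides at M06-2X/def2-TZVP//B3LYP-D3(BJ)/def2-SVP in the gas phase that comes to -33.9 kcal/mol. The third entry is a reaction energy in electronic energy between the separate, relaxed molecules of the two sides at PBE0-D3(BJ)/def2-SVP//B3LYP-D3(BJ)/def2-SVP in the gas phase that comes to -37.2 kcal/mol.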